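`O=c1o[cH:9][cH:2][cH:5][cH:6]1.COC[CH:8]=[CH2:1]>>COC[C@H:8]1[C@H:9]2OC(=O)[C@H:6]([CH:5]=[CH:2]2)[CH2:1]1`

`O=c1o[cH:9][cH:2][cH:5][cH:6]1.C1CC1[CH:8]=[CH2:1]>>O=C1O[C@H:9]2[CH:2]=[CH:5][C@@H:6]1[CH2:1][C@H:8]2C1CC1`

As drawn, from left to right, either reaction is a Diels-Alder reaction of a 2-pyrone with an alkene.

One group is changed between the two structures: the methoxymethyl member carries a methoxymethyl group on alkene carbon C8, and the cyclopropyl member carries a cyclopropyl ring on that same carbon. The pyrone is the same in both, a six-membered ring of five carbons and one oxygen, with a carbonyl group on a carbon next to the ring oxygen. Its remaining four carbons, C9, C2, C5 and C6, make up the diene; C9 is bound to the ring oxygen and C6 to the carbonyl carbon. The alkene is a terminal one, with C8 double bonded to C1, a methylene end. In both reactions two bonds form, C6-C1 and C9-C8, and no bond breaks outright. C5-C2 rises to a double bond. C6-C5 drops to a single bond, C2-C9 drops to a single bond, and C1-C8 drops to a single bond. The changed group sits directly on C8, an atom that gains a bond. Each product is a bridged bicyclic lactone with bridgeheads C9 and C6, joined by three two-atom bridges: the ring oxygen with the carbonyl carbon, C2 with C5, and C8 with C1.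

Both kinds of energy are asked on one set of geometries, optimised at B3LYP-D3(BJ)/def2-SVP, with the harmonic frequencies from there; two barriers that lie 1.0 kcal/mol or less apart count as too close to call; the zero of both barriers is the separated molecules; the level B3LYP-D3(BJ)/def2-SVP and the gas phase hold for every barrier here; 298.15 K and 1 atm, ideal gas, are the conditions of the free energies; two freely moving molecules have become one body at the saddle point, which trades translation and rotation for vibration, and the free energy counts this trade where the electronic energy does not.

In electronic energy the barrier is 14.2 kcal/mol for the methoxymethyl member and 17.6 kcal/mol for the cyclopropyl member, a gap of 3.4 kcal/mol with the methoxymethyl member as the lower.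

For the methoxymethyl member the barrier in free energy is 29.3 kcal/mol, for the cyclopropyl member it is 32.3 kcal/mol, a gap of 3.0 kcal/mol with the methoxymethyl member as the lower.

The barriers move by +15.1 kcal/mol for the methoxymethyl member and by +14.7 kcal/mol for the cyclopropyl member between electronic energy and free energy; with its sign, as the cyclopropyl member's barrier less the methoxymethyl member's, the gap reads +3.4 kcal/mol and then +3.0 kcal/mol: a move of 0.4 kcal/mol.

Over 178 counted pairs, made of 125 reactions of this class, the same change of the kind of energy moves a barrier by 15.0 kcal/mol in the median and a pair's gap by 0.4 kcal/mol, sizes without sign; eight of ten gaps move by 0.7 kcal/mol or less; of the 128 pairs whose gap is called in electronic energy, the order is kept in free energy by 116, turned round by 1 and too close to call for 11; the count holds this pair too.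

For a further pair of this class, what the gap is in electronic energy serves as the estimate in free energy, and 0.7 kcal/mol is what eight of ten keep within; the barriers themselves move at least twice as far: 15.0 kcal/mol in the median against 0.4 kcal/mol; these numbers are on the change of the kind of energy alone, not on how true the harmonic treatment is.

Worked on this pair: a move of 0.4 kcal/mol, within the 0.7 kcal/mol that eight of ten keep; and the order stands: the lower barrier is the methoxymethyl member's in electronic energy and in free energy.

How often such an estimate holds was counted on some computed cases of the class; for further cases it may hold less often.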